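How high is the barrier of this boron shift, when one saddle point can be quoted as so many different numbers?

Let us start from the drawing: `C[B:7](C)[C:2](C)(C)[C:3](CC#N)=[O:5]>>C[B:7](C)[O:5][C:3](CC#N)=[C:2](C)C`. B7 carries two methyl groups and is bonded to C2. C2 carries two methyl groups of its own and stands next to the carbonyl carbon C3, which also bears O5 and a cyanomethyl group. Reading across, B7-O5 forms and B7-C2 breaks, while C2-C3 rises to a double bond and C3-O5 drops to a single bond.

The step drawn here, read from left to right, is a 1,3-shift of boron from carbon to oxygen in an alpha-boryl ketone.

From the structures alone, the forecaster reasoned that the lone pair of O5 would reach the empty orbital on B7 through a cyclic transition state. It reasoned that boron and oxygen would already be close, so the shift should need no outside help. The bond from boron to C2 was thought to be weak and easy to stretch. The two methyl groups on B7 should make boron a moderate Lewis acid and slow the oxygen's approach somewhat. The forecaster judged that the ring would be within reach and that this cost would set the barrier.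

For the overall energy, the forecaster reasoned that a much stronger boron-oxygen bond would replace the boron-carbon bond. Trading a carbon-oxygen pi bond for a carbon-carbon pi bond should cost energy, and the forecaster thought the substituted new alkene would offset that cost. C2 losing its quaternary character was expected to help, and the cyanomethyl group should slightly favour the product. The forecaster concluded that the step would run clearly downhill.

Let us fix the ground first. Here the level is ωB97M-V/def2-TZVP//B3LYP-D3(BJ)/def2-SVP in the gas phase, energies are told in electronic energy and a barrier is measured from the reactant at its lowest located minimum, save where something else is named.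

For the bare saddle point, the calculation gives a barrier of 13.8 kcal/mol at ωB97M-V/def2-TZVP//B3LYP-D3(BJ)/def2-SVP in the gas phase, in electronic energy, above the reactant at its lowest located minimum. The blind forecast of 15.0 kcal/mol for the barrier in electronic energy above the reactant at its lowest located minimum at ωB97M-V/def2-TZVP//B3LYP-D3(BJ)/def2-SVP in the gas phase came out 1.2 kcal/mol too high, which counts as a hit.

Now we go through the kinds of energy. With zero-point energy included, the same saddle point gives a barrier of 13.6 kcal/mol at ωB97M-V/def2-TZVP//B3LYP-D3(BJ)/def2-SVP in the gas phase, in electronic energy with zero-point energy, above the reactant at its lowest located minimum.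

The enthalpy of activation is the heat content of the saddle point minus that of the reactant, with thermal motion included.

Here the climb comes out as a barrier of 13.0 kcal/mol at ωB97M-V/def2-TZVP//B3LYP-D3(BJ)/def2-SVP in the gas phase, in enthalpy, above the reactant at its lowest located minimum. Free energy brings a barrier of 14.8 kcal/mol at ωB97M-V/def2-TZVP//B3LYP-D3(BJ)/def2-SVP in the gas phase, in free energy (harmonic, 1 atm), above the reactant at its lowest located minimum. The low modes after Grimme give a barrier of 14.4 kcal/mol at ωB97M-V/def2-TZVP//B3LYP-D3(BJ)/def2-SVP in the gas phase, in free energy (low modes after Grimme, 1 atm), above the reactant at its lowest located minimum. The standard state comes next: harmonic modes give a barrier of 14.8 kcal/mol at ωB97M-V/def2-TZVP//B3LYP-D3(BJ)/def2-SVP in the gas phase, in free energy (harmonic, 1 M), above the reactant at its lowest located minimum, and the low modes after Grimme give a barrier of 14.4 kcal/mol at ωB97M-V/def2-TZVP//B3LYP-D3(BJ)/def2-SVP in the gas phase, in free energy (low modes after Grimme, 1 M), above the reactant at its lowest located minimum.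

The geometries can also stay while the level changes. On the geometries optimised at B3LYP-D3(BJ)/def2-SVP, the saddle point's and those of the minima on both sides, the barrier in electronic energy above the reactant at its lowest located minimum in the gas phase comes to 14.8 kcal/mol at B3LYP-D3(BJ)/def2-SVP, 15.1 kcal/mol at B3LYP-D3(BJ)/6-31G(d), 11.7 kcal/mol at PBE0-D3(BJ)/def2-SVP and 13.8 kcal/mol at ωB97M-V/def2-TZVP.

Take the geometry's own level as the reference. Set against B3LYP-D3(BJ)/def2-SVP, B3LYP-D3(BJ)/6-31G(d)//B3LYP-D3(BJ)/def2-SVP moves the barrier, counted from the reactant at its lowest located minimum, by 0.3 kcal/mol: the two values count as about the same; both barriers are in electronic energy in the gas phase. In the same comparison, set against B3LYP-D3(BJ)/def2-SVP, PBE0-D3(BJ)/def2-SVP//B3LYP-D3(BJ)/def2-SVP lowers the barrier, counted from the reactant at its lowest located minimum, by 3.1 kcal/mol; both barriers are in electronic energy in the gas phase.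

Where does the step lead? The path ends with a reaction energy of -23.9 kcal/mol at B3LYP-D3(BJ)/def2-SVP in the gas phase, in electronic energy, between the minima at the two ends of the path. The calculation also has a reaction energy of -22.3 kcal/mol at ωB97M-V/def2-TZVP//B3LYP-D3(BJ)/def2-SVP in the gas phase, in electronic energy, between the minima at the two ends of the path. The step closes with a reaction energy of -19.8 kcal/mol at ωB97M-V/def2-TZVP//B3LYP-D3(BJ)/def2-SVP in the gas phase, in electronic energy, between the reactant and the product, each at its lowest located minimum. The blind forecast of -20.0 kcal/mol for the reaction energy in electronic energy between the reactant and the product, each at its lowest located minimum at ωB97M-V/def2-TZVP//B3LYP-D3(BJ)/def2-SVP in the gas phase came out 0.2 kcal/mol too low, which counts as a hit.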